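Start with the ring nitrogen of `Cc1ccc[n:7]c1`. N7 has two ring carbons as neighbours, and each of them bears a hydrogen. The methyl group stands on the ring carbon next but one to N7. The other partner, `[Br:3][CH:5]1CCCC1`, is a ring of five carbon atoms with one bromine substituent. That bromine is Br3, and the ring carbon holding it is C5, which also bears one hydrogen.

The step as drawn is `Cc1ccc[n:7]c1.C1CC[CH:5]([Br:3])C1>>Cc1ccc[n+:7]([CH:5]2CCCC2)c1.[Br-:3]`.

As drawn, from left to right, this step is a Menshutkin-type alkylation of an azine at nitrogen by an alkyl halide.

N7-C5 forms and C5-Br3 breaks, leaving a formal positive charge on the ring nitrogen and a bromide anion. How high is the barrier of this step? Which kind of energy does such a number mean, and from which starting point is it counted?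

A convention comes first: unless something else is named, an energy here is an electronic energy at ωB97M-V/def2-TZVP on geometries from B3LYP-D3(BJ)/ma-def2-SVP (with p functions on hydrogen) in a conductor-like polarizable continuum model of acetonitrile, and a barrier is counted from the separated molecules; the geometries were optimised in that medium too. The calculation gives the step a barrier of 16.0 kcal/mol in electronic energy above the separated molecules at ωB97M-V/def2-TZVP//B3LYP-D3(BJ)/ma-def2-SVP (with p functions on hydrogen) in a conductor-like polarizable continuum model of acetonitrile.

What happens once the nuclei keep their zero-point motion? That correction yields a barrier of 15.9 kcal/mol in electronic energy with zero-point energy above the separated molecules at ωB97M-V/def2-TZVP//B3LYP-D3(BJ)/ma-def2-SVP (with p functions on hydrogen) in a conductor-like polarizable continuum model of acetonitrile. Enthalpy is the next kind, with a barrier of 16.2 kcal/mol in enthalpy above the separated molecules at ωB97M-V/def2-TZVP//B3LYP-D3(BJ)/ma-def2-SVP (with p functions on hydrogen) in a conductor-like polarizable continuum model of acetonitrile.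

The free energy of activation is the difference in Gibbs free energy between the saddle point and the starting state, and it is the quantity that enters the rate constant of transition-state theory. The harmonic treatment yields a barrier of 26.8 kcal/mol in free energy (harmonic, 1 atm) above the separated molecules at ωB97M-V/def2-TZVP//B3LYP-D3(BJ)/ma-def2-SVP (with p functions on hydrogen) in a conductor-like polarizable continuum model of acetonitrile. Treating the low modes after Grimme yields a barrier of 28.4 kcal/mol in free energy (low modes after Grimme, 1 atm) above the separated molecules at ωB97M-V/def2-TZVP//B3LYP-D3(BJ)/ma-def2-SVP (with p functions on hydrogen) in a conductor-like polarizable continuum model of acetonitrile.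

What does the standard state do? The harmonic treatment now has a barrier of 24.9 kcal/mol in free energy (harmonic, 1 M) above the separated molecules at ωB97M-V/def2-TZVP//B3LYP-D3(BJ)/ma-def2-SVP (with p functions on hydrogen) in a conductor-like polarizable continuum model of acetonitrile. The treatment of low modes has a barrier of 26.5 kcal/mol in free energy (low modes after Grimme, 1 M) above the separated molecules at ωB97M-V/def2-TZVP//B3LYP-D3(BJ)/ma-def2-SVP (with p functions on hydrogen) in a conductor-like polarizable continuum model of acetonitrile.

Where does the count begin? The two partners also form a complex at the reactant end of the path, and that minimum is a starting point of its own. From there the calculation finds a barrier of 20.3 kcal/mol in electronic energy above the complex of the two partners at ωB97M-V/def2-TZVP//B3LYP-D3(BJ)/ma-def2-SVP (with p functions on hydrogen) in a conductor-like polarizable continuum model of acetonitrile. The same zero in the harmonic treatment brings a barrier of 20.6 kcal/mol in free energy (harmonic, 1 atm) above the complex of the two partners at ωB97M-V/def2-TZVP//B3LYP-D3(BJ)/ma-def2-SVP (with p functions on hydrogen) in a conductor-like polarizable continuum model of acetonitrile. How far apart do the two zeros lie? Counted from the complex of the two partners the barrier in electronic energy at B3LYP-D3(BJ)/ma-def2-SVP (with p functions on hydrogen) in a conductor-like polarizable continuum model of acetonitrile is 5.5 kcal/mol higher than counted from the separated molecules. One caution: in a basis of this size each partner borrows the other's basis functions once the two are close, which lowers the complex and the transition state by a few kcal/mol against the separated molecules (basis-set superposition).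

Where does the step lead?

The step has a reaction energy of -23.6 kcal/mol in electronic energy between the minima at the two ends of the path at B3LYP-D3(BJ)/ma-def2-SVP (with p functions on hydrogen) in a conductor-like polarizable continuum model of acetonitrile.

The path shows a reaction energy of -20.2 kcal/mol in electronic energy between the minima at the two ends of the path at ωB97M-V/def2-TZVP//B3LYP-D3(BJ)/ma-def2-SVP (with p functions on hydrogen) in a conductor-like polarizable continuum model of acetonitrile.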